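I start with the drawing: `CC(=O)/[CH:4]=[S+:9]/[O-:7].CC(C)(C)[C:6]#[CH:3]>>CC(=O)[C@H:4]1[S:9][O:7][C:6](C(C)(C)C)=[CH:3]1`. On the left stand two molecules. In `CC(=O)/[CH:4]=[S+:9]/[O-:7]`, C4 carries one hydrogen and an acetyl group, and it is double-bonded to S9. S9 bears a formal positive charge and holds O7, which bears a formal negative charge. In `[CH:3]#[C:6]C(C)(C)C`, the triple bond joins C3 and C6. C3 carries one hydrogen. C6 carries the tert-butyl group.

As drawn, from left to right, this step is a 1,3-dipolar cycloaddition of a sulfine (a thiocarbonyl oxide) to an alkyne. This sulfine has two forms, and this step starts from the one with the larger group on carbon across from the oxygen; its barrier and reaction energy count from that form alone.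

Now I match atoms across the arrow. C4 ends up bonded to C3. O7 ends up bonded to C6. So C4-C3 forms and O7-C6 forms: two new bonds. S9 stays bonded to C4 and to O7. The product `CC(=O)[C@@H:4]1[CH:3]=[C:6](C(C)(C)C)[O:7][S:9]1` holds a five-membered ring of C4, S9, O7, C6 and C3. C4-S9 drops to a single bond. C3-C6 is drawn triple on the left and double on the right. Both formal charges are gone on the right. The acetyl group stays on C4, and the tert-butyl group stays on C6. C3 and C4 keep their hydrogens. That settles the drawing.

Now I go along the path, and I fix my terms. Here the level is B3LYP-D3(BJ)/def2-SVP in the gas phase, energies are told in electronic energy and a barrier is measured from the complex of the two partners, save where something else is named. The charges are IAO charges and the bond orders are of Wiberg's kind, in the IAO basis.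

My two gauges are C4-C3 and O7-C6. At 3% of the stretch of the path in which the bonds change, the electronic energy at B3LYP-D3(BJ)/def2-SVP in the gas phase is 9.5 kcal/mol above the complex of the two partners, with C4-C3 at 2.56 Å (bond order 0.07), O7-C6 at 2.64 Å (0.06).

Where does the transition state lie? 35% of the stretch of the path in which the bonds change lies before the transition state. Early or late is judged here by the bond orders: on average the two forming bonds have come 30% of their way at the transition state (early under 40%, late over 60%), which makes it early; the place on the way, in per cent of the stretch, is a second measure.

How high is it? The calculation gives a barrier that comes to 16.8 kcal/mol in electronic energy above the complex of the two partners at B3LYP-D3(BJ)/def2-SVP in the gas phase. Right beside it I put a barrier that comes to 24.2 kcal/mol in electronic energy above the complex of the two partners at ωB97M-V/def2-TZVP//B3LYP-D3(BJ)/def2-SVP in the gas phase. The ring of reacting atoms at the transition state has five atoms. Its shape is s-trans: the carbonyl group on C4 has its oxygen on the side of its bond to C4 away from the double bond C4-S9.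

Do C4-C3 and O7-C6 change together or one after the other? Along the path O7-C6 lags behind C4-C3. C4-C3 reaches half of its change at 41% of the stretch of the path in which the bonds change, and O7-C6 reaches half of its change at 58% of that stretch. The path runs in one stage.

Then I read C4-C3 and O7-C6 again. At 77% of the stretch of the path in which the bonds change, the electronic energy at B3LYP-D3(BJ)/def2-SVP in the gas phase is 15.8 kcal/mol below the complex of the two partners, with C4-C3 at 1.60 Å (bond order 0.94), O7-C6 at 1.82 Å (0.75). The point at 77% of that stretch is not the path's end: its energy stands 42.8 kcal/mol above the minimum at the product end of the path. The step has a reaction energy of -58.6 kcal/mol in electronic energy between the minima at the two ends of the path at B3LYP-D3(BJ)/def2-SVP in the gas phase. A basis as small as def2-SVP describes oxidised sulfur poorly. B3LYP-D3(BJ)/def2-SVP puts this step's reaction energy too low: on the same geometries ωB97M-V/def2-TZVP gives -50.7 kcal/mol.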